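Start with the groups on the reacting atoms in `C[S@@:2](=[O:8])[S:3][CH2:1]c1ccccc1F>>C[S:2][OH:8].Fc1ccccc1[CH:1]=[S:3]`. As drawn, from left to right, this step is a syn elimination of a thiosulfinate over five centres, giving a thiocarbonyl compound and a sulfenic acid.

The starting molecule has two sulfur atoms bonded to each other. S2 is a stereocentre as drawn: it carries a methyl group, the doubly bonded oxygen O8 and the second sulfur, S3. S3 has two neighbours, S2 and C1. C1 is a benzylic methylene carbon with two hydrogens, one of them H1, and it is attached to a benzene ring with a fluorine on the ring carbon ortho to that attachment point.

The bond H1-C1 breaks and the bond H1-O8 forms. S3-S2 breaks, and the molecule comes apart into two fragments. S2-O8 drops to a single bond, and C1-S3 rises to a double bond. At the saddle point the reacting atoms C1, H1, O8, S2 and S3 form a ring of five atoms. In the sulfenic acid, S2 now bears the methyl group and a hydroxyl oxygen. In the thiocarbonyl compound, C1 now bears the aryl ring and one hydrogen.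

The two barriers are taken from the reactant at its lowest located minimum; one level serves throughout, B3LYP-D3(BJ)/def2-SVP, for geometries and harmonic frequencies too; free energies are for an ideal gas at 1 atm, 298.15 K; in this class one molecule passes through the saddle point. To reach a free energy of activation the electronic barrier is corrected for zero-point energy, for thermal enthalpy and, through minus the temperature times its change, for entropy. For this step the calculation gives 14.1 kcal/mol in electronic energy and 11.2 kcal/mol in free energy: its correction is -2.9 kcal/mol. The class is counted over 32 steps: their median correction is -3.3 kcal/mol, and four in five of them fall between -3.8 kcal/mol and -2.8 kcal/mol; the step told here lies inside that range. For a further step of the class: its electronic barrier less 3.3 kcal/mol, margin 0.5 kcal/mol: enough in at least four of five counted steps. Tried on this step: 14.1 kcal/mol with 3.3 kcal/mol taken off comes to 10.8 kcal/mol; the calculation gives 11.2 kcal/mol: 0.4 kcal/mol off, inside the margin. The def2-SVP basis is too small for the bonds of oxidised sulfur. B3LYP-D3(BJ)/def2-SVP puts this step's electronic barrier too low: on the same geometries ωB97M-V/def2-TZVP gives 25.9 kcal/mol.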